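The forecaster had the structures, the bonds that change, the level and the medium before it, and it saw no number of the calculation. The structures are the substrate, the acetyl methylimidazolium and the acetate, and the reaction as drawn reads `CC(O)(C)[C@@H]1OC2[C@@]([OH:7])(C1)C[C@@H](CC=C)C(C=2)=O.O=[C:1]([n+:4]1cn(C)cc1)C.C([O-:2])(C)=O>>CC(O)([C@@H]1OC2=CC([C@@H](C[C@@]2(C1)[O:7][C:1](C)=O)CC=C)=O)C.O=C(C)[OH:2].c1n(cc[n:4]1)C`. The step is an acyl transfer from an acyl imidazolium ion to an alcohol, with a carboxylate taking the proton. In the substrate the hydroxyl group O7-H7 stands on a ring carbon that is bonded to three further carbons. In the acetyl methylimidazolium the acetyl carbon C1 is bonded to the ring nitrogen N4, which carries the positive charge as drawn. The acetate offers its charged oxygen, O2. Two bonds form, O7-C1 and H7-O2, and two break, C1-N4 and O7-H7. The products are the acetylated substrate, acetic acid and neutral methylimidazole.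

The forecaster reasoned that the partners would lie together as a tightly bound ion pair. It expected electrostatics in the gas phase to make that arrangement a fairly deep minimum. The forecaster argued that reaching the transition state would need some reorganisation, since acetate would have to stay on H7 while O7 reached C1. The forecaster thought the tertiary carbon bearing O7 would add a cost on approach to C1. The forecaster judged the acyl imidazolium very electrophilic and the neutral leaving group excellent. It also reasoned that the charges would annihilate and that deprotonation by acetate would make O7 much more nucleophilic. The forecaster concluded that the barrier would be higher than for a primary alcohol. The forecaster reasoned that C1-N4 would be clearly stretched at the saddle point, since the leaving group would be so good. It expected O7-C1 to be long but well developed there.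

Behind both energies and geometries stands OrbMol v2, a neural network potential. The potential imitates ωB97M-V with def2-TZVPD. Every electronic energy carries a correction from a small network trained on related steps at the potential's target DFT level. The measure is gas-phase electronic energy, from the path's first minimum; at the start of the path the molecules lie together as one complex.

The height of the step comes first. The calculation arrives at a 5.1 kcal/mol barrier, and the blind forecast of 12.0 kcal/mol for the barrier proved 6.9 kcal/mol too high. Next comes a reaction energy that comes to -18.1 kcal/mol from one end of the path to the other, the products lying together as one complex. The start is one located arrangement of the partners, in one conformer, which need not be the lowest.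

The geometry is the other question. GFN2-xTB gave the Wiberg bond orders. For the proton, the reactant has O7-H7 at 1.01 Å at the start of the path. The saddle point has O7-H7 at 1.38 Å at the saddle, beside an H7-O2 length of 1.08 Å in the transition structure. The same structure carries an O7-H7 bond order of 0.23 and an H7-O2 bond order of 0.61. The product side has H7-O2 measuring 0.98 Å at the product end.

O7-C1 is the next bond to ask about. The transition state gives an O7-C1 bond order of 0.27 at the saddle. It also shows O7-C1 at 2.07 Å in the transition structure. The forecast of 1.75 Å for O7-C1 came out 0.32 Å too short. The product side has O7-C1 of length 1.37 Å at the path's product end.

Then comes C1-N4. The reactant has C1-N4 measuring 1.45 Å at the reactant end of the path. The optimised saddle point carries a C1-N4 bond order of 0.85 in the transition state and a C1-N4 distance of 1.50 Å in the transition state. The forecast of 1.65 Å for C1-N4 proved 0.15 Å too long. Zero-point energy is left out of the electronic energies, while a hydrogen moves in this step. At the end of this path the imidazole has left the carbon; a shallow tetrahedral adduct on the way is not ruled out at the reference level.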